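The reaction joins a chain of three nitrogen atoms to a carbon-carbon triple bond, drawn here for the acetyl member: `CC(=O)[N-:9]/[N+:8](C)=[N:2]/C.CO[C:6]#[C:3]C>>CO[C:6]1=[C:3](C)[N:9](C(C)=O)[N:8](C)[N:2]1C`. N9 carries the acetyl group, N8 and N2 each carry a methyl group, C6 carries the methoxy group and C3 a methyl group. N2-C6 forms and N9-C3 forms, so a five-membered ring closes. The trifluoroacetyl member starts from `C/[N:2]=[N+:8](\C)[N-:9]C(=O)C(F)(F)F`, with three fluorine atoms in place of the three hydrogen atoms of the acetyl methyl group. The carbonyl carbon of the varied group is bonded directly to N9, an atom of a new bond, and the fluorine atoms stand on the carbon next to that carbonyl carbon.

From the structures one would expect the trifluoromethyl group to make the carbonyl far more withdrawing. The forecaster reasoned that this would pull charge off N9 and lower the accepting orbital of the nitrogen chain. That should strengthen the orbital interaction with the alkyne and make N9-C3 easier to form. The forecaster also expected the more delocalized chain to give up more ground-state stabilization on the way to the transition state. The forecaster judged that the orbital effect would outweigh this cost, and that the trifluoroacetyl member would have the lower barrier. That cost would trim the advantage, but a definite gap should remain.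

The setting, unless another is named: electronic energy, ωB97M-V/def2-TZVP//B3LYP-D3(BJ)/def2-SVP, the gas phase, with a barrier measured from the separated molecules. On the direction of the effect, the blind forecast that the trifluoroacetyl member would have the lower barrier holds: the barrier in electronic energy above the separated molecules at ωB97M-V/def2-TZVP//B3LYP-D3(BJ)/def2-SVP in the gas phase for the acetyl member, 14.2 kcal/mol, is higher than that for the trifluoroacetyl member, 12.9 kcal/mol. The blind forecast of 2.0 kcal/mol for the gap by which the trifluoroacetyl member would lie below the other, both barriers taken in electronic energy above the separated molecules at ωB97M-V/def2-TZVP//B3LYP-D3(BJ)/def2-SVP in the gas phase, came out 0.7 kcal/mol too large, which counts as a hit. In the calculation, the barrier in electronic energy above the separated molecules at ωB97M-V/def2-TZVP//B3LYP-D3(BJ)/def2-SVP in the gas phase of the acetyl member lies 1.3 kcal/mol above that of the trifluoroacetyl member. For the level that supplied the geometries, the barrier in electronic energy above the separated molecules at B3LYP-D3(BJ)/def2-SVP in the gas phase for the acetyl member, 8.1 kcal/mol, is higher than that for the trifluoroacetyl member, 5.4 kcal/mol.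

Now the two saddle points. By bond order is meant the Wiberg bond order in the IAO basis, by charge the IAO charge, at B3LYP-D3(BJ)/def2-SVP. The transition state is early in both members. The changed group stands on N9, and the bond to ask about is N9-C3, with N2-C6 at the other end of the ring. N9-C3 at the transition state of the acetyl member, 2.29 Å, is longer than N2-C6, 2.04 Å, and N2-C6 at the transition state of the trifluoroacetyl member, 2.05 Å, is shorter than N9-C3, 2.27 Å. The two members are about the same in the N2-C6 distance, the N9-C3 distance, the charge on N2 and the charge on C6, all at the transition state. Next come the two atoms of N9-C3. The charge on N9 at the transition state of the acetyl member, -0.29 e, is more negative than that at the transition state of the trifluoroacetyl member, -0.25 e, and the charge on C3 at the transition state of the acetyl member, -0.11 e, is more negative than that at the transition state of the trifluoroacetyl member, -0.07 e. At the end of the step stands the closed ring, and the reaction energy in electronic energy between the separate, relaxed molecules of the two sides at ωB97M-V/def2-TZVP//B3LYP-D3(BJ)/def2-SVP in the gas phase for the trifluoroacetyl member, -69.8 kcal/mol, and that for the acetyl member, -69.1 kcal/mol, are about the same.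

Does the charge on C3 at the transition state go along with the barrier here?

In this pair the lower barrier in electronic energy above the separated molecules at ωB97M-V/def2-TZVP//B3LYP-D3(BJ)/def2-SVP in the gas phase goes with the less negative charge on C3 at the transition state.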